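Student: When somebody quotes the barrier of this cycloaddition, which number do they mean?

Tutor: Look at the drawn molecules before any number. The diene `C[C:7]1=[CH:4]C[CH:6]=[CH:8]1` is a five-membered ring. Its ends are C4 and C6, its inner carbons are C7 and C8, and a methyl group sits on C7, next to C4. The alkyne `[CH:1]#[C:3]C#N` carries a cyano group on C3, while C1 bears only hydrogen. C4-C3 forms and C6-C1 forms. C7-C8 rises to a double bond, while C4-C7 and C6-C8 drop to single bonds and C1-C3 drops from a triple to a double bond. The product `CC1=C[C@H]2C=C(C#N)[C@@H]1C2` is bicyclic, with the methylene group as its bridge.

The forecaster reasoned that the ring keeps the diene ready to react, so that no price would be paid for arranging it. It thought that the cyano group and the methyl group make the two molecules good partners. It expected, however, that joining C4 to the cyano-bearing C3 would be the poorer orientation, and that the barrier should therefore sit somewhat above the best case. For the reaction energy the forecaster argued that two new sigma bonds would outweigh the pi bonds given up, and that building the bicyclic skeleton should take back part of the gain.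

Now a convention is needed: what follows is electronic energy at ωB97M-V/def2-TZVP on geometries from B3LYP-D3(BJ)/def2-SVP in the gas phase wherever nothing else is named, with each barrier counted from the separated molecules. In that convention the saddle point has a barrier in electronic energy above the separated molecules at ωB97M-V/def2-TZVP//B3LYP-D3(BJ)/def2-SVP in the gas phase that comes to 15.7 kcal/mol. On the height of the climb, the blind forecast of 19.0 kcal/mol for the barrier in electronic energy above the separated molecules at ωB97M-V/def2-TZVP//B3LYP-D3(BJ)/def2-SVP in the gas phase came out 3.3 kcal/mol too high. The blind forecast of -33.0 kcal/mol for the reaction energy in electronic energy between the separate, relaxed molecules of the two sides at ωB97M-V/def2-TZVP//B3LYP-D3(BJ)/def2-SVP in the gas phase came out 8.4 kcal/mol too high.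

That was the bare electronic number, and other kinds of energy come next. Zero-point energy is the vibrational energy that a molecule keeps even in its lowest state. For this step, going from electronic energy to electronic energy with zero-point energy at B3LYP-D3(BJ)/def2-SVP in the gas phase raises the barrier, counted from the separated molecules, by 1.2 kcal/mol. One kind further, going from electronic energy to enthalpy at B3LYP-D3(BJ)/def2-SVP in the gas phase moves the barrier, counted from the separated molecules, by 0.6 kcal/mol, which counts as about the same. The harmonic free energy leads to a barrier in free energy (harmonic, 1 atm) above the separated molecules at ωB97M-V/def2-TZVP//B3LYP-D3(BJ)/def2-SVP in the gas phase that comes to 27.7 kcal/mol. With the low modes treated after Grimme, the calculation gives a barrier in free energy (low modes after Grimme, 1 atm) above the separated molecules at ωB97M-V/def2-TZVP//B3LYP-D3(BJ)/def2-SVP in the gas phase that comes to 28.1 kcal/mol. Changing the standard state as well leaves a barrier in free energy (low modes after Grimme, 1 M) above the separated molecules at ωB97M-V/def2-TZVP//B3LYP-D3(BJ)/def2-SVP in the gas phase that comes to 26.2 kcal/mol.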